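`Cl[C@H:6]1[CH2:8][CH:1]=[N:3]1`

Which bonds have to be made and broken to turn this chlorinated ring into an open chain?

Four bonds are the ones to watch, C8-C6, C8-C1, N3-C6 and C1-N3, in the reaction as drawn: `Cl[C@H:6]1[CH2:8][CH:1]=[N:3]1>>Cl/[CH:6]=[N:3]\[CH:1]=[CH2:8]`. The step drawn here, read from left to right, is a four-electron ring opening of a 1-azetine.

Start with the reactant, `Cl[C@H:6]1[CH2:8][CH:1]=[N:3]1`. Its ring has four members, and going round it you meet C6, C8, C1 and N3, with N3 joined back to C6. N3 is bonded to C6 by a single bond and to C1 by a double bond, so the ring holds one carbon-nitrogen double bond. C1 carries one hydrogen. C8 is a methylene group standing between C1 and C6. C6 is the stereocentre of the ring: it bears the chlorine, one hydrogen and its two ring neighbours, C8 and N3. The chlorine is the sole substituent on the ring.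

Now take the four bonds in turn. C8-C6 breaks, and that opens the ring. Nothing has to be made between atoms that were apart in the reactant: the other three changes all lie in bonds already present. C8-C1 rises to a double bond. N3-C6 rises to a double bond. C1-N3 drops to a single bond. No hydrogen changes its carbon.

What is new in the product, `Cl/[CH:6]=[N:3]\[CH:1]=[CH2:8]`, is an open chain in which N3 stands between two double bonds, with a methylene end at C8 and the chlorine on C6, which is no longer a stereocentre. As drawn, the chlorine and C1 stand on the same side of the new double bond at N3.

Counted from the reactant at its lowest located minimum; in this class one molecule passes through the saddle point; all at B3LYP-D3(BJ)/def2-SVP, geometries and harmonic frequencies too, as an ideal gas at 298.15 K and 1 atm. From electronic to Gibbs free energy a barrier adds three changes: zero-point energy, thermal enthalpy, and entropy times minus the temperature. In electronic energy 41.1 kcal/mol, in free energy 39.2 kcal/mol: this reaction's correction comes to -1.9 kcal/mol. 329 reactions counted for the class: a median correction of -1.6 kcal/mol, four in five between -2.4 kcal/mol and -1.1 kcal/mol; here it lies inside that range. Among these reactions a correction of -1.6 kcal/mol brought the electronic barrier to the one in free energy, within a margin of 0.8 kcal/mol, in at least four cases in five. Here: 39.5 kcal/mol with the median correction, 39.2 kcal/mol by the calculation: 0.3 kcal/mol apart, inside the margin.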